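How high is the barrier for this step, and how far does that number depend on the level of theory?

Let us take it slowly and begin with the bonds, as they stand in `Br[C:1]([CH:5]=[CH2:6])=[CH2:4].C/[N:8]=[CH:7]/c1cccc(C#N)c1>>C[N:8]1[CH2:6][CH:5]=[C:1](Br)[CH2:4][C@@H:7]1c1cccc(C#N)c1`. Two bonds have to be made: C4-C7 and C6-N8. C4 and C6 are the two ends of the diene, and C7 and N8 are the two atoms of the heterodienophile. Look next at what gives way. C7-N8 drops to a single bond. C4-C1 drops to a single bond, and so does C5-C6, while C1-C5 rises to a double bond. The bromine stays on C1, the methyl group stays on N8, and the cyano-bearing benzene ring stays on C7. Follow the atoms around the product and you count a ring of six atoms: N8, C6, C5, C1, C4 and C7.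

As drawn, from left to right, this step is a hetero-Diels-Alder reaction of a diene with a heterodienophile.

The saddle point and the minima on both sides were optimised at B3LYP-D3(BJ)/def2-SVP. At that saddle point the reacting atoms form a ring of six atoms, and the shape is exo. Every other level here is a single point on those same geometries. That leaves some open questions. How high is the barrier at each level? What does each change of level do to it? What becomes of the reaction energy?

Unless something else is named, an energy here is an electronic energy at B3LYP-D3(BJ)/def2-SVP in the gas phase and a barrier is counted from the separated molecules.

We take the other levels one functional after another, and within each one basis set after another. The first of them keeps the functional of the optimisation and changes the basis set alone. With B3LYP-D3(BJ)/def2-SVP as the reference, B3LYP-D3(BJ)/def2-TZVP//B3LYP-D3(BJ)/def2-SVP gives a barrier, counted from the separated molecules, that is 3.7 kcal/mol higher, in electronic energy in the gas phase.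

The second level changes both the functional and the basis set. With B3LYP-D3(BJ)/def2-SVP as the reference, M06-2X/6-31G(d)//B3LYP-D3(BJ)/def2-SVP gives a barrier, counted from the separated molecules, that is 2.9 kcal/mol higher, in electronic energy in the gas phase.

The third level keeps that new functional and takes up the basis set we met a moment ago. With B3LYP-D3(BJ)/def2-SVP as the reference, M06-2X/def2-TZVP//B3LYP-D3(BJ)/def2-SVP gives a barrier, counted from the separated molecules, that is 5.6 kcal/mol higher, in electronic energy in the gas phase.

Those are the shifts, and you also asked for the heights themselves. Here they are in the same order, with the reference level in front. Level after level on the same structures (the saddle point and the minima on both sides, from B3LYP-D3(BJ)/def2-SVP), the barrier in electronic energy above the separated molecules in the gas phase reads 14.0 kcal/mol at B3LYP-D3(BJ)/def2-SVP, 17.7 kcal/mol at B3LYP-D3(BJ)/def2-TZVP, 16.9 kcal/mol at M06-2X/6-31G(d) and 19.6 kcal/mol at M06-2X/def2-TZVP.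

Now for the reaction energies, which compare the two ends of the step, in the same order of levels. The reference level gives a reaction energy of -32.2 kcal/mol between the separate, relaxed molecules of the two sides, in electronic energy at B3LYP-D3(BJ)/def2-SVP in the gas phase. Beside it stands a reaction energy of -25.2 kcal/mol between the separate, relaxed molecules of the two sides, in electronic energy at B3LYP-D3(BJ)/def2-TZVP//B3LYP-D3(BJ)/def2-SVP in the gas phase. Next in line comes a reaction energy of -37.6 kcal/mol between the separate, relaxed molecules of the two sides, in electronic energy at M06-2X/6-31G(d)//B3LYP-D3(BJ)/def2-SVP in the gas phase. The series closes with a reaction energy of -32.3 kcal/mol between the separate, relaxed molecules of the two sides, in electronic energy at M06-2X/def2-TZVP//B3LYP-D3(BJ)/def2-SVP in the gas phase.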